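What stands on the reacting atoms in `N#Cc1ccc([C:8]2=[CH:6][C@@H:4]([SiH3:3])[CH:2]=[CH:9]2)cc1>>N#Cc1ccc([C:8]2=[CH:9][C@H:2]([SiH3:3])[CH:4]=[CH:6]2)cc1`? The reactant has a five-membered carbon ring, running C8, C6, C4, C2, C9 and back to C8. The silyl group, with its silicon Si3, stands on C4, which also carries one hydrogen and has single bonds throughout. The ring neighbours of C4 are C2 and C6, and each of them bears one hydrogen and no other group. C9 bears one hydrogen as well. The one other substituent stands on C8, two bonds away from C4: a benzene ring with a cyano group para to the five-membered ring.

Where are the double bonds of the reactant? As drawn, they are C8-C6 and C2-C9, and C4 closes the ring between C6 and C2. C2 is therefore a doubly bonded carbon right next to the carbon that holds the silicon.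

What does the product change? Si3 stands on C2 in the product, and C4 keeps its hydrogen. The silyl group thus passes between two neighbouring ring carbons, and the bond between those two carbons is single on both sides as drawn. The double bonds of the product stand between C4 and C6 and between C8 and C9.

How are the two ends related? Read without labels, reactant and product have the same connections: the benzene ring stands on a doubly bonded ring carbon, and the silyl-bearing carbon lies two bonds away from it. They differ in the handedness of that silyl-bearing carbon, so the two structures are mirror images of each other.

How high is the saddle point that connects these two mirror images?

No structure was relaxed in a solvent: each number there rests on single points at the gas-phase geometries and is set against the gas phase; energies are electronic, at B3LYP-D3(BJ)/def2-SVP, the barrier counted from the minimum at the reactant end of the path; 0.5 kcal/mol or less counts as about the same. The calculation gives the shift of Si3 from C4 to C2 a barrier of 14.2 kcal/mol in the gas phase.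

The conductor-like model lowers the barrier by 0.4 kcal/mol in acetonitrile and lowers it by 0.2 kcal/mol in toluene: both count as about the same as in the gas phase. SMD lowers the barrier by 0.3 kcal/mol in acetonitrile and lowers it by 0.1 kcal/mol in toluene: both count as about the same as in the gas phase. The conductor-like model and SMD lie within 0.5 kcal/mol of each other in the barrier, for each solvent.

Charges are IAO charges. The labelled atoms are the ring carbons C2, C4, C6, C8 and C9 and the silicon Si3, where Si3-C2 forms, Si3-C4 breaks, C4-C6 rises to a double bond, C9-C8 rises to a double bond, C2-C9 drops to a single bond and C8-C6 drops to a single bond. At the transition state the labelled atoms bear about as much charge, signs aside, as at the reactant end of the path. Of every 100 steps computed alike whose labelled atoms bear about as much charge, signs aside, at the transition state, acetonitrile in the conductor-like model lowers the barrier in 51, leaves it about the same in 33 and raises it in 16: this step is one of the 33 with about the same barrier; in SMD acetonitrile leaves this step's barrier about the same.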